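A: Start from `C=[C:9]1NC(=O)[CH:8]1/[N:2]=[N:3]/C`. C8 and C9 are neighbours in a four-membered lactam ring. C8 bears a hydrogen, the ring carbonyl carbon and the azo nitrogen N2. C9 bears the ring nitrogen and an exocyclic methylene group. N3, the other azo nitrogen, bears a methyl group.

B: And the product?

A: It is `C=[C:9]1NC(=O)[CH:8]=[N:2][N:3]1C`, a six-membered ring. N3-C9 forms and C9-C8 breaks. C8-N2 rises to a double bond, and N3-N2 drops to a single bond. With labels the step is `C=[C:9]1NC(=O)[CH:8]1/[N:2]=[N:3]/C>>C=[C:9]1NC(=O)[CH:8]=[N:2][N:3]1C`.

B: So C9 passes from C8 to N3, and the azo unit enters the ring. Which atoms take part at the saddle point?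

A: C8, N2, N3 and C9; at the saddle point these reacting atoms form a ring of four atoms.

B: Where do the geometries come from, and how are the energies counted?

A: For everything that we quote, the level is B3LYP-D3(BJ)/def2-SVP in the gas phase and the energies are given in electronic energy, unless something else is named; a barrier is counted from the minimum at the reactant end of the path. The other levels are single points on those optimised structures.

B: Then two questions stay open. What does the barrier do when the dispersion term is left out? And what does it do on going to the other functional with its own basis set?

A: Take the shifts in that order. In the calculation, set against B3LYP-D3(BJ)/def2-SVP, B3LYP/def2-SVP//B3LYP-D3(BJ)/def2-SVP raises the barrier, counted from the minimum at the reactant end of the path, by 1.1 kcal/mol, both in electronic energy in the gas phase.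

B: And the second one?

A: There, set against B3LYP-D3(BJ)/def2-SVP, ωB97M-V/def2-TZVP//B3LYP-D3(BJ)/def2-SVP raises the barrier, counted from the minimum at the reactant end of the path, by 6.2 kcal/mol, both in electronic energy in the gas phase.

B: How high is the barrier itself at each of the three levels?

A: In the same order of levels, with the saddle point and the minima on both sides kept as optimised at B3LYP-D3(BJ)/def2-SVP, the barrier in electronic energy above the minimum at the reactant end of the path in the gas phase comes to 50.5 kcal/mol at B3LYP-D3(BJ)/def2-SVP, 51.6 kcal/mol at B3LYP/def2-SVP and 56.7 kcal/mol at ωB97M-V/def2-TZVP.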